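Question: what happens to the labelled atoms in `O=S(=O)(c1ccccc1)[CH:3]=[N+:8]=[N-:2].N#CC[C:5]#[CH:6]>>N#CC[C:5]1=[CH:6][N:2]=[N:8][C@H:3]1S(=O)(=O)c1ccccc1`, and what does the barrier of this step come to in two kinds of calculation?

The step drawn here, read from left to right, is a 1,3-dipolar cycloaddition of a diazo compound to an alkyne.

C3-C5 and N2-C6 are the two bonds that have to be made, and no bond has to be broken outright. C3-N8 drops to a single bond, and C5-C6 drops to a double bond. N2-N8 is drawn as a double bond on both sides of the arrow.

The diazo compound is a chain of three atoms: C3, N8 and N2. N8 carries the formal positive charge, and N2, at the open end of the chain, carries the formal negative charge. C3 bears one hydrogen and a phenylsulfonyl group, attached through sulfur. The sulfur of that group bears two doubly bonded oxygens and the phenyl ring.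

The alkyne has C5 and C6 as its two triply bonded carbons. C6 is the open end and bears one hydrogen. C5 bears a cyanomethyl group, a methylene carbon that carries the cyano group.

The carbon C3 of the diazo compound is joined to the substituted alkyne carbon C5, and the open nitrogen N2 is joined to the hydrogen-bearing carbon C6. At the saddle point, the reacting atoms C3, N8, N2, C6 and C5 form a ring of five atoms.

The product holds a new five-membered ring. In it, C3 is a stereocentre bearing hydrogen and the phenylsulfonyl group, the cyanomethyl group stands on C5, and the formal charges are gone.

Barriers from the separated molecules, in electronic energy, in the gas phase, on geometries optimised at B3LYP-D3(BJ)/def2-SVP.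

This step's barrier reads 18.2 kcal/mol at M06-2X/def2-TZVP and 16.2 kcal/mol at ωB97M-V/def2-TZVP, a move by -2.0 kcal/mol.

Over 226 steps of the class, computed alike, that change has a median of -1.9 kcal/mol; its middle eight tenths run from -2.4 kcal/mol to -1.4 kcal/mol: this step lies inside that span.

A next step of this class computed alike: its barrier at M06-2X/def2-TZVP plus the class's median, give or take 0.5 kcal/mol, is what to expect at ωB97M-V/def2-TZVP: it held in eight of ten or more of these steps.

This step's own sum, 16.3 kcal/mol, misses its barrier at ωB97M-V/def2-TZVP by 0.1 kcal/mol: within the allowance.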